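For the step `C/[N:1]=[C:5](\c1ccc(-c2ccccc2Cl)cc1)[N:3]=[N+:6]=[N-:7]>>C[n:1]1[c:5](-c2ccc(-c3ccccc3Cl)cc2)[n:3][n:6][n:7]1`, how high is the barrier, and how far does that number differ from one level of theory to another?

The one bond to be made is N1-N7, between the nitrogen that carries the methyl group and the terminal nitrogen of the azide, and no bond has to break. C5-N3 rises to a double bond, N1-C5 and N3-N6 drop to single bonds, and N6-N7 drops in order. C5 carries the same aryl group on both sides of the arrow, with the chlorine on its outer ring. The open chain through N1, C5, N3, N6 and N7 closes to the five-membered ring of the product. The step drawn here, read from left to right, is an azide-tetrazole ring closure.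

The saddle point and the minima on both sides were optimised at B3LYP-D3(BJ)/def2-SVP in gas phase, and every other level is a single point on those geometries. How high is the barrier at that level? What does each other level give for this saddle point, what reaction energy goes with each, and how far does each barrier lie from the first one? Energies are given in electronic energy at B3LYP-D3(BJ)/def2-SVP in the gas phase, unless something else is named, and a barrier is counted from the reactant at its lowest located minimum.

The step has a 13.0 kcal/mol barrier in electronic energy above the reactant at its lowest located minimum at B3LYP-D3(BJ)/def2-SVP in the gas phase. Three other levels keep this basis set and differ in method. The first of them yields a 13.5 kcal/mol barrier in electronic energy above the reactant at its lowest located minimum at B3LYP/def2-SVP//B3LYP-D3(BJ)/def2-SVP in the gas phase. The second yields a 13.5 kcal/mol barrier in electronic energy above the reactant at its lowest located minimum at PBE0-D3(BJ)/def2-SVP//B3LYP-D3(BJ)/def2-SVP in the gas phase. The third brings a 14.2 kcal/mol barrier in electronic energy above the reactant at its lowest located minimum at ωB97X-D/def2-SVP//B3LYP-D3(BJ)/def2-SVP in the gas phase. Two levels then use a different basis set. One of them keeps the method of the geometry and arrives at a 13.7 kcal/mol barrier in electronic energy above the reactant at its lowest located minimum at B3LYP-D3(BJ)/def2-TZVP//B3LYP-D3(BJ)/def2-SVP in the gas phase. The other arrives at a 13.8 kcal/mol barrier in electronic energy above the reactant at its lowest located minimum at ωB97M-V/def2-TZVP//B3LYP-D3(BJ)/def2-SVP in the gas phase.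

Now the reaction energies, from the open chain to the ring, level by level in the same order. The geometry's own level has a reaction energy in electronic energy between the separate, relaxed molecules of the two sides at B3LYP-D3(BJ)/def2-SVP in the gas phase that comes to -18.2 kcal/mol. Next stands a reaction energy in electronic energy between the separate, relaxed molecules of the two sides at B3LYP/def2-SVP//B3LYP-D3(BJ)/def2-SVP in the gas phase that comes to -17.9 kcal/mol. Then comes a reaction energy in electronic energy between the separate, relaxed molecules of the two sides at PBE0-D3(BJ)/def2-SVP//B3LYP-D3(BJ)/def2-SVP in the gas phase that comes to -23.1 kcal/mol. The third level of this basis set has a reaction energy in electronic energy between the separate, relaxed molecules of the two sides at ωB97X-D/def2-SVP//B3LYP-D3(BJ)/def2-SVP in the gas phase that comes to -23.6 kcal/mol. With the other basis set there is a reaction energy in electronic energy between the separate, relaxed molecules of the two sides at B3LYP-D3(BJ)/def2-TZVP//B3LYP-D3(BJ)/def2-SVP in the gas phase that comes to -16.8 kcal/mol. The final level has a reaction energy in electronic energy between the separate, relaxed molecules of the two sides at ωB97M-V/def2-TZVP//B3LYP-D3(BJ)/def2-SVP in the gas phase that comes to -23.6 kcal/mol.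

What remains is the distance of each barrier from the one at the geometry's own level, again in the same order. In electronic energy in the gas phase, the change from B3LYP-D3(BJ)/def2-SVP to B3LYP/def2-SVP//B3LYP-D3(BJ)/def2-SVP moves the barrier, counted from the reactant at its lowest located minimum, by 0.6 kcal/mol, which counts as about the same. Next, in electronic energy in the gas phase, the change from B3LYP-D3(BJ)/def2-SVP to PBE0-D3(BJ)/def2-SVP//B3LYP-D3(BJ)/def2-SVP moves the barrier, counted from the reactant at its lowest located minimum, by 0.5 kcal/mol, which counts as about the same. For the third level, in electronic energy in the gas phase, the change from B3LYP-D3(BJ)/def2-SVP to ωB97X-D/def2-SVP//B3LYP-D3(BJ)/def2-SVP raises the barrier, counted from the reactant at its lowest located minimum, by 1.2 kcal/mol. With the other basis set, in electronic energy in the gas phase, the change from B3LYP-D3(BJ)/def2-SVP to B3LYP-D3(BJ)/def2-TZVP//B3LYP-D3(BJ)/def2-SVP moves the barrier, counted from the reactant at its lowest located minimum, by 0.7 kcal/mol, which counts as about the same. Finally, in electronic energy in the gas phase, the change from B3LYP-D3(BJ)/def2-SVP to ωB97M-V/def2-TZVP//B3LYP-D3(BJ)/def2-SVP moves the barrier, counted from the reactant at its lowest located minimum, by 0.8 kcal/mol, which counts as about the same.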